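`N#CC/[CH:9]=[CH:1]/[CH2:4][B:7](Cl)Cl`

What does putting a methoxy group on C9, in place of a cyanomethyl group, do to this boron shift?

Start with the drawings. The cyanomethyl member is `N#CC/[CH:9]=[CH:1]/[CH2:4][B:7](Cl)Cl>>N#CC[C@H:9]([CH:1]=[CH2:4])[B:7](Cl)Cl`, and the methoxy member is `CO/[CH:9]=[CH:1]/[CH2:4][B:7](Cl)Cl>>CO[C@@H:9]([CH:1]=[CH2:4])[B:7](Cl)Cl`. In both, boron B7 carries two chlorines and sits on C4. C4 is joined to C1, and C1 carries a double bond to C9. Reading across the arrow, B7-C9 forms and B7-C4 breaks, while C1-C9 drops to a single bond and C4-C1 rises to a double bond. The one thing that differs is the group on C9, the atom that gains the bond to boron. In the cyanomethyl member a methylene links C9 to the cyano group; in the methoxy member oxygen stands directly on C9.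

The forecaster reasoned from the structures that the carbon ends would be electron-poor at the transition state. It reasoned that oxygen on C9 would donate its lone pair into the allyl fragment and would lower the barrier noticeably. The forecaster thought that the cyanomethyl group would offer no such donation, only mild withdrawal that would slightly destabilize the transition state. It reasoned that conjugation in the methoxy reactant would offset part of that gain. The forecaster concluded that the methoxy member would have the lower barrier, and it guessed the size of the gap.

The setting, unless another is named: electronic energy, ωB97M-V/def2-TZVP//B3LYP-D3(BJ)/def2-SVP, the gas phase, with a barrier measured from the reactant at its lowest located minimum. The blind forecast that the methoxy member would have the lower barrier does not hold: the barrier in electronic energy above the reactant at its lowest located minimum at ωB97M-V/def2-TZVP//B3LYP-D3(BJ)/def2-SVP in the gas phase for the methoxy member, 30.9 kcal/mol, is higher than that for the cyanomethyl member, 22.5 kcal/mol. As for the size, the blind forecast of 4.0 kcal/mol for the gap by which the methoxy member would lie below the other, both barriers taken in electronic energy above the reactant at its lowest located minimum at ωB97M-V/def2-TZVP//B3LYP-D3(BJ)/def2-SVP in the gas phase, came out 12.4 kcal/mol too large. Across the pair, the barrier in electronic energy above the reactant at its lowest located minimum at ωB97M-V/def2-TZVP//B3LYP-D3(BJ)/def2-SVP in the gas phase of the methoxy member lies 8.4 kcal/mol above that of the cyanomethyl member.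

Now take the two transition states. The group stands on C9. The next bond to ask about is B7-C9, the one forming at that carbon. B7-C9 at the transition state of the methoxy member, 1.71 Å, is shorter than that bond at the transition state of the cyanomethyl member, 1.79 Å. At the other end of the shift stands B7-C4, the bond that breaks. B7-C4 at the transition state of the cyanomethyl member, 1.80 Å, is shorter than that bond at the transition state of the methoxy member, 1.98 Å. Held against each other within a single structure, B7-C9 at the transition state of the cyanomethyl member, 1.79 Å, and B7-C4, 1.80 Å, are about the same, while B7-C9 at the transition state of the methoxy member, 1.71 Å, is shorter than B7-C4, 1.98 Å.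

Lengths are one view of these bonds, and bond order gives another. By bond order is meant the Wiberg bond order in the IAO basis, at B3LYP-D3(BJ)/def2-SVP. On progress, the mean share of their change in bond order that the two forming and breaking bonds have made at the transition state of the cyanomethyl member, 51%, is smaller than that at the transition state of the methoxy member, 62%. Bond by bond, at the transition state of the cyanomethyl member, B7-C9 is further along than B7-C4, and at the transition state of the methoxy member, B7-C9 is further along than B7-C4. As for position on the path, the transition state of the cyanomethyl member is central, and the transition state of the methoxy member is late. Evenness of the change is the next question, and here the synchronicity at the transition state of the cyanomethyl member, 0.79, is smaller than that at the transition state of the methoxy member, 0.85.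

The drawn products carry B7 on C9: `C=C[C@@H](CC#N)B(Cl)Cl` and `C=C[C@H](OC)B(Cl)Cl`. At that end of the path, the reaction energy in electronic energy between the reactant and the product, each at its lowest located minimum at ωB97M-V/def2-TZVP//B3LYP-D3(BJ)/def2-SVP in the gas phase for the methoxy member, 7.9 kcal/mol, is higher than that for the cyanomethyl member, 2.2 kcal/mol.

And the distances at the transition state, how do they go with the barrier?

In this pair the lower barrier in electronic energy above the reactant at its lowest located minimum at ωB97M-V/def2-TZVP//B3LYP-D3(BJ)/def2-SVP in the gas phase goes with the shorter B7-C4 distance at the transition state.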